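The bonds to be made and broken are named by the labels in `CC(C)(c1cccc(Cl)c1)[C:4]#[CH:6].C[S:1][OH:7]>>CC(C)(c1cccc(Cl)c1)/[CH:4]=[CH:6]/[S@:1](C)=[O:7]`: C4-H7 and C6-S1 form, and O7-H7 breaks. The step drawn here, read from left to right, is a syn addition of a sulfenic acid to an alkyne over five centres, giving the vinyl sulfoxide. One partner is a terminal alkyne: C6 carries one hydrogen, and C4 is joined to a carbon that bears two methyl groups and a benzene ring with chlorine in the meta position. The triple bond between C4 and C6 is the one that takes up the addition. The other partner is the sulfenic acid, in which S1 carries a methyl group and a single bond to O7, and O7 carries H7. H7 passes from O7 to C4, the internal alkyne carbon. S1 attaches at the terminal carbon C6. In the product C4-C6 is a double bond, and each of its two carbons holds one hydrogen and one further substituent. C4 holds the former H7 and the carbon with the two methyl groups; C6 holds its own hydrogen and S1. As drawn, that carbon on C4 and S1 on C6 lie trans across the double bond, while H7 and S1 lie cis. O7 has no hydrogen in the product and is drawn doubly bonded to S1. S1 carries the methyl group, O7 and C6, and it is drawn as a stereocentre with a defined configuration. The structures are the gas-phase ones throughout, and a solvent model is laid on them in single-point calculations; as its zero a barrier has the separated molecules; the barriers told here are electronic energies, all at B3LYP-D3(BJ)/def2-SVP. This step's barrier stands at 8.5 kcal/mol in the gas phase and at 11.3 kcal/mol in a conductor-like polarizable continuum model of acetonitrile, a shift of +2.8 kcal/mol with the change of medium. Among the steps counted for the class, 338 in all, the median of the shifts is +3.0 kcal/mol, and +2.3 kcal/mol to +3.7 kcal/mol is the span of eight in ten; this step, itself counted, lies within that span. Should a further step of the class come up, the barrier in the gas phase plus 3.0 kcal/mol serves as the estimate of the one in the conductor-like model of acetonitrile, plus or minus 0.7 kcal/mol, the farthest that the span runs from its median; the margin tells how well the one medium's barrier can stand in for the other's, nothing on the continuum model's accuracy. For the step at hand, 8.5 kcal/mol plus 3.0 kcal/mol gives 11.5 kcal/mol, and the calculation in the conductor-like model of acetonitrile has 11.3 kcal/mol, so that 0.2 kcal/mol lies between the two, inside the margin; the barrier in the gas phase, left as it is, lies 2.8 kcal/mol from the value computed in the conductor-like model of acetonitrile.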